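Look with me at which groups sit on the reacting atoms, in the reaction as drawn: `[N-:1]=[N+:7]=[O:9].c1cc(C[C:2]#[CH:4])co1>>c1cc(C[c:2]2[n:1][n:7][o:9][cH:4]2)co1`. The step drawn here, read from left to right, is a 1,3-dipolar cycloaddition of nitrous oxide to an alkyne. What do you see on the left? Nitrous oxide is a chain of three atoms with no further group on it. N1 stands at one end and carries the negative formal charge, N7 stands in the middle and carries the positive one, and O9 stands at the other end. And the other partner? It is a terminal alkyne. C4 carries one hydrogen. C2 carries a methylene group, and that methylene group links the triple bond to a furan ring, at a ring carbon with no bond to the ring oxygen. Which bonds change? Two bonds form: O9-C4 joins the oxygen end of the chain to the carbon with the hydrogen, and N1-C2 joins the nitrogen end to the carbon with the methylene group. O9-N7, a double bond in nitrous oxide, drops to a single bond. C4-C2, a triple bond in the alkyne, drops to a double bond. What is new in the product? You now have a ring through C2, N1, N7, O9 and C4, where C2 bears the methylene group and C4 the hydrogen, and the formal charges on N1 and N7 are gone. Both barriers start from the separated molecules; B3LYP-D3(BJ)/def2-SVP is the level of geometries, harmonic frequencies and energies alike; the gases are ideal, 1 atm each, 298.15 K; in this class two molecules meet at the saddle point. A free energy of activation holds more than the electronic barrier: the changes in zero-point energy and thermal enthalpy, and the entropy change times minus the temperature. In electronic energy the barrier is 22.8 kcal/mol, in free energy 33.9 kcal/mol: this step's correction comes to +11.1 kcal/mol. By itself the entropy term is +11.1 kcal/mol: two molecules that moved freely are one unit at the saddle point, and that motion is now vibration. A median correction of +11.0 kcal/mol comes from 119 counted steps of the class; the range +10.5 kcal/mol to +12.3 kcal/mol covers four of five; the step told here lies inside that range. The electronic barrier of a further step, raised by 11.0 kcal/mol, estimates the barrier in free energy; the margin, 1.3 kcal/mol, was enough for at least four in five counted steps. Applied here the rule yields 33.8 kcal/mol, the calculation 33.9 kcal/mol; that leaves 0.1 kcal/mol, which is inside the margin.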